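`C/[N+:5]([CH2-:2])=[CH:6]/[C:3](C)=[O:10].Br[C:1]#[CH:7]>>C[N:5]1[CH2:2][C:1](Br)=[CH:7][C@H:6]1[C:3](C)=[O:10]`

`CC/[CH:6]=[N+:5](/C)[CH2-:2].Br[C:1]#[CH:7]>>CC[C@H:6]1[N:5](C)[CH2:2][C:1](Br)=[CH:7]1`

The pair shown is made of two reactions of a single class: from left to right as drawn, a 1,3-dipolar cycloaddition of an azomethine ylide to an alkyne each time.

Both reactions start from the same alkyne and build the same kind of ring. On the left-hand side of each stand two molecules: the alkyne, with bromine on C1 and hydrogen on C7, and an open chain in which the methylene end C2 is bonded to N5, which carries a methyl group and is double-bonded to C6. On the right-hand side of each stands one molecule, a five-membered ring running N5, C2, C1, C7, C6. The right-hand side has two bonds that the left-hand side has not: C2-C1 and C6-C7. No link between two atoms is gone outright. The triple bond between C1 and C7 is a double bond in the ring, the double bond between N5 and C6 is a single bond, and the plus charge on N5 and the minus charge on C2 are gone. One group is changed. The acetyl member has an acetyl group on C6, bonded through its carbonyl carbon C3; the ethyl member has an ethyl group in that place. On both sides the group sits directly on C6, an atom whose bonds change, at the end of the chain on the left and on the ring on the right, where C6 holds the new bond to C7.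

Right-hand side less left-hand side, taken between the separate, relaxed molecules of the two sides: that is either member's reaction energy; lower means further towards the negative; at 1.0 kcal/mol or less apart, two reaction energies are too close to call; only the kind of energy changes; level and medium stay B3LYP-D3(BJ)/def2-SVP and the gas phase; structures are not part of the comparison: reactants and products are those of B3LYP-D3(BJ)/def2-SVP, and so are the harmonic frequencies; the zero-point-corrected energy of a molecule is its electronic energy together with what its harmonic vibrations hold at absolute zero.

In electronic energy the acetyl member shows a reaction energy of -75.0 kcal/mol, the ethyl member one of -92.5 kcal/mol; the two differ by 17.5 kcal/mol, with the ethyl member the lower.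

The reaction energies in the zero-point-corrected energy are -71.2 kcal/mol (the acetyl member) and -87.1 kcal/mol (the ethyl member), so that the ethyl member lies 15.9 kcal/mol lower.

The difference, the ethyl member's reaction energy less the acetyl member's, is what a formal exchange would cost or give: the ethyl member's reaction forwards together with the acetyl member's backwards.

The shifts from electronic energy to the zero-point-corrected energy are +3.8 kcal/mol (the acetyl member) and +5.4 kcal/mol (the ethyl member); with its sign, the difference is -17.5 kcal/mol before and -15.9 kcal/mol after the change, 1.6 kcal/mol apart.

From 374 reactions of this class 545 pairs were formed and counted: the median sizes are 4.8 kcal/mol for the shift of a reaction energy and 0.3 kcal/mol for the change of a difference; in eight pairs out of ten the change stays at 0.7 kcal/mol or less; 468 pairs can be ranked in electronic energy, and in the zero-point-corrected energy the ranking is unchanged in 458, reversed in none and lost, as too close, in 10; that count includes this pair.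

If the pair is a new one of this class, no correction is applied: the difference in electronic energy is taken over in the zero-point-corrected energy, and eight times out of ten that misses by 0.7 kcal/mol or less; in 458 of the 468 ranked pairs the lower member stays the same; single reaction energies are shifted at least twice as much, 4.8 kcal/mol against 0.3 kcal/mol in the median; the counts compare one setting with the other and give no verdict on the harmonic treatment.

The rule, applied to this pair, misses by 1.6 kcal/mol, outside the 0.7 kcal/mol allowed; the ethyl member stays the lower member, in electronic energy and in the zero-point-corrected energy.

How often such an estimate holds was counted on some computed cases of the class; for further cases it may hold less often.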